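Bonds to keep straight in `Cl[C:1]1=[C:6](c2ccncc2)[CH2:2][C:7](=[O:4])[CH2:5]1>>[O+:4]#[C-:7].Cl[C:1](=[CH2:5])[C:6](c1ccncc1)=[CH2:2]`: C5-C7 and C2-C7 break, and no new sigma bond forms as drawn. C5-C1 rises to a double bond, and so does C6-C2. C1-C6 drops to a single bond. C7-O4 rises to a triple bond, and those two atoms leave as carbon monoxide.

The starting ring is five-membered: C1, C6, C2, C7 and C5. C1 carries the chlorine, C6 carries the pyridine ring, and C7 is the carbonyl carbon between the two methylene carbons. The open chain that remains keeps the chlorine and the pyridine ring on its two central carbons, with a methylene end on each.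

As drawn, from left to right, this step is a cheletropic loss of carbon monoxide from a cyclic ketone to a diene.

The saddle point and the minima on both sides were optimised at B3LYP-D3(BJ)/def2-SVP, and each other level here is a single point on those geometries. Open questions for later me: how high is the barrier at the geometry's own level, what do the other levels give for it, and what reaction energy goes with each?

Barriers are counted from the reactant at its lowest located minimum; unless something else is named they are given in electronic energy, in the gas phase, at B3LYP-D3(BJ)/def2-SVP. Start from the geometry's own level, which has a 56.2 kcal/mol barrier in electronic energy above the reactant at its lowest located minimum at B3LYP-D3(BJ)/def2-SVP in the gas phase. The list of single points opens with a 55.5 kcal/mol barrier in electronic energy above the reactant at its lowest located minimum at B3LYP/6-31G(d)//B3LYP-D3(BJ)/def2-SVP in the gas phase. Swapping the basis set brings a 57.7 kcal/mol barrier in electronic energy above the reactant at its lowest located minimum at B3LYP/def2-SVP//B3LYP-D3(BJ)/def2-SVP in the gas phase. The next entry is a 54.0 kcal/mol barrier in electronic energy above the reactant at its lowest located minimum at B3LYP-D3(BJ)/6-31G(d)//B3LYP-D3(BJ)/def2-SVP in the gas phase. Two levels remain, and they share one functional with two different basis sets. One of them has a 59.8 kcal/mol barrier in electronic energy above the reactant at its lowest located minimum at ωB97X-D/6-311+G(d,p)//B3LYP-D3(BJ)/def2-SVP in the gas phase. The other has a 59.8 kcal/mol barrier in electronic energy above the reactant at its lowest located minimum at ωB97X-D/def2-TZVP//B3LYP-D3(BJ)/def2-SVP in the gas phase.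

Now the two ends of the step: the ring ketone on one side, carbon monoxide and the diene `C=C(Cl)C(=C)c1ccncc1` on the other. The geometry's own level has a 32.5 kcal/mol reaction energy in electronic energy between the separate, relaxed molecules of the two sides at B3LYP-D3(BJ)/def2-SVP in the gas phase. In the same order as before, the single points start with a 28.7 kcal/mol reaction energy in electronic energy between the separate, relaxed molecules of the two sides at B3LYP/6-31G(d)//B3LYP-D3(BJ)/def2-SVP in the gas phase and a 29.5 kcal/mol reaction energy in electronic energy between the separate, relaxed molecules of the two sides at B3LYP/def2-SVP//B3LYP-D3(BJ)/def2-SVP in the gas phase. Then come a 31.8 kcal/mol reaction energy in electronic energy between the separate, relaxed molecules of the two sides at B3LYP-D3(BJ)/6-31G(d)//B3LYP-D3(BJ)/def2-SVP in the gas phase and a 29.8 kcal/mol reaction energy in electronic energy between the separate, relaxed molecules of the two sides at ωB97X-D/6-311+G(d,p)//B3LYP-D3(BJ)/def2-SVP in the gas phase. The list closes with a 29.3 kcal/mol reaction energy in electronic energy between the separate, relaxed molecules of the two sides at ωB97X-D/def2-TZVP//B3LYP-D3(BJ)/def2-SVP in the gas phase.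

Back to the barrier, this time level against level, keeping the same order. To begin, going from B3LYP-D3(BJ)/def2-SVP to B3LYP/6-31G(d)//B3LYP-D3(BJ)/def2-SVP, in electronic energy in the gas phase, moves the barrier, counted from the reactant at its lowest located minimum, by 0.7 kcal/mol, which counts as about the same. With the basis set swapped, going from B3LYP-D3(BJ)/def2-SVP to B3LYP/def2-SVP//B3LYP-D3(BJ)/def2-SVP, in electronic energy in the gas phase, raises the barrier, counted from the reactant at its lowest located minimum, by 1.5 kcal/mol. For the next entry, going from B3LYP-D3(BJ)/def2-SVP to B3LYP-D3(BJ)/6-31G(d)//B3LYP-D3(BJ)/def2-SVP, in electronic energy in the gas phase, lowers the barrier, counted from the reactant at its lowest located minimum, by 2.2 kcal/mol. That leaves the last pair of levels. Taking the one, going from B3LYP-D3(BJ)/def2-SVP to ωB97X-D/6-311+G(d,p)//B3LYP-D3(BJ)/def2-SVP, in electronic energy in the gas phase, raises the barrier, counted from the reactant at its lowest located minimum, by 3.6 kcal/mol. Taking the other, going from B3LYP-D3(BJ)/def2-SVP to ωB97X-D/def2-TZVP//B3LYP-D3(BJ)/def2-SVP, in electronic energy in the gas phase, raises the barrier, counted from the reactant at its lowest located minimum, by 3.6 kcal/mol.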